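Question: for the fragmentation `CN(N)[C:5](=O)/[CH:3]=[CH:4]\[O:8]N>>CN(N)[C:5](=O)[O:8]N.[CH:4]#[CH:3]`, how does the computed barrier differ among the levels applied to one set of optimised structures?

Answer. C5-O8 forms, while C5-C3 breaks and C4-O8 breaks. In the reactant `CN(N)[C:5](=O)/[CH:3]=[CH:4]\[O:8]N` the carbonyl carbon C5 carries the alkene carbon C3, C3 is joined by a double bond to C4, and C4 carries the oxygen O8. The products are `CN(N)[C:5](=O)[O:8]N`, where O8 now sits directly on C5, and `[CH:4]#[CH:3]`, where C4-C3 rises to a triple bond. So the two-carbon unit leaves from between C5 and O8, and these two atoms join each other. At the saddle point the reacting atoms C5, C3, C4 and O8 form a ring of four atoms.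

The saddle point and the minima on both sides of it were optimised at B3LYP-D3(BJ)/def2-SVP in the gas phase; every other level is a single point on those structures. Two things are open. What does each change of level do to the barrier? How high does the barrier stand at each level?

The convention comes before any energy: what follows is electronic energy at B3LYP-D3(BJ)/def2-SVP in the gas phase wherever nothing else is named, with each barrier counted from the minimum at the reactant end of the path.

The shifts are taken from the level of the geometries, beginning with the level whose name differs from it by the dispersion term alone. For that change the calculation finds that in electronic energy in the gas phase, the change from B3LYP-D3(BJ)/def2-SVP to B3LYP/def2-SVP//B3LYP-D3(BJ)/def2-SVP raises the barrier, counted from the minimum at the reactant end of the path, by 1.5 kcal/mol. The other level differs in its whole name, and here, in electronic energy in the gas phase, the change from B3LYP-D3(BJ)/def2-SVP to ωB97M-V/def2-TZVP//B3LYP-D3(BJ)/def2-SVP lowers the barrier, counted from the minimum at the reactant end of the path, by 1.8 kcal/mol.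

Now the barriers themselves, in the same order of levels: with the saddle point and the minima on both sides kept as optimised at B3LYP-D3(BJ)/def2-SVP, the barrier in electronic energy above the minimum at the reactant end of the path in the gas phase comes to 81.8 kcal/mol at B3LYP-D3(BJ)/def2-SVP, 83.3 kcal/mol at B3LYP/def2-SVP and 80.0 kcal/mol at ωB97M-V/def2-TZVP.

What does the fragmentation cost or return between the two end minima? The level of the geometries yields a reaction energy in electronic energy between the minima at the two ends of the path at B3LYP-D3(BJ)/def2-SVP in the gas phase that comes to 28.5 kcal/mol. Next in the order of levels comes a reaction energy in electronic energy between the minima at the two ends of the path at B3LYP/def2-SVP//B3LYP-D3(BJ)/def2-SVP in the gas phase that comes to 27.2 kcal/mol. The remaining level has a reaction energy in electronic energy between the minima at the two ends of the path at ωB97M-V/def2-TZVP//B3LYP-D3(BJ)/def2-SVP in the gas phase that comes to 24.1 kcal/mol.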